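The forecaster had a drawing and a list of the bonds that change, and nothing from the calculation: no energies and no distances. The drawing is this: `C[O:2][C@@H:1](N)[C@@:7](C)(O)[C:8](N)=O>>C[O:2][C@@:7](C)(O)[C@@H:1](N)[C:8](N)=O`. Read it as you would read any scheme. On the left, C1 carries the methoxy oxygen O2, an amino group and a hydrogen, and it is joined to C7. C7 carries a methyl group, a hydroxyl group and the carboxamide carbon C8. On the right, O2 sits on C7 and C8 sits on C1. Two bonds break, C1-O2 and C7-C8, and two form, C1-C8 and C7-O2. Nothing leaves the molecule and no bond to hydrogen changes, so the heavy atoms simply trade partners.

The forecaster pictured O2 and C8 both bridging between C1 and C7 in one doubly bridged structure. It reasoned that four strong sigma bonds would all be partly lost or only partly formed in that arrangement. It assumed that the hydroxyl and amino groups would give no real assistance. The forecaster judged that the cost of holding two bridging groups at once would set the height of the barrier. The forecaster reasoned that reactant and product would lie close in energy. It concluded that the transition state should sit near the middle of the path. The forecaster expected a stretched C7-C8 at the transition state. It reasoned that the forming C7-O2 would be slightly shorter, because carbon-oxygen distances should be shorter than carbon-carbon ones.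

Now for the calculation, and the geometry is the place to begin. The optimised saddle point has a single imaginary frequency of 761i cm-1. Looking at how that motion is shared out, of the stretching of the four forming and breaking bonds in the imaginary mode, C1-O2 makes up 37%, and of the stretching of the four forming and breaking bonds in the imaginary mode, C1-C8 makes up 36%.

Take the bond that C7 gives up. The starting structure has C7-C8 at 1.55 Å at the reactant end of the path. The saddle point has C7-C8 at 2.23 Å at the transition state, and the forecast of 2.05 Å for C7-C8 was 0.18 Å too short. Next comes the bond that C7 receives in exchange. The finished product has C7-O2 at 1.41 Å at the product end of the path. Back at the saddle point stands C7-O2 at 2.41 Å at the transition state, and the forecast of 1.95 Å for C7-O2 was 0.46 Å too short. The same two questions apply at C1. The old bond to oxygen starts with C1-O2 at 1.41 Å at the reactant end of the path and reaches C1-O2 at 2.11 Å at the transition state. The new bond to carbon stands at C1-C8 at 2.11 Å and ends with C1-C8 at 1.53 Å at the product end of the path.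

What does all this cost? Here, energies are given in electronic energy at ωB97M-V/def2-TZVP//B3LYP-D3(BJ)/def2-SVP in the gas phase, unless something else is named, and a barrier is counted from the minimum at the reactant end of the path. Swapping the partners comes with a reaction energy of -3.4 kcal/mol in electronic energy between the minima at the two ends of the path at ωB97M-V/def2-TZVP//B3LYP-D3(BJ)/def2-SVP in the gas phase. Getting over the top takes a barrier in electronic energy above the minimum at the reactant end of the path at ωB97M-V/def2-TZVP//B3LYP-D3(BJ)/def2-SVP in the gas phase that comes to 93.7 kcal/mol. The blind forecast of 62.0 kcal/mol for the barrier in electronic energy above the minimum at the reactant end of the path at ωB97M-V/def2-TZVP//B3LYP-D3(BJ)/def2-SVP in the gas phase was 31.7 kcal/mol too low.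

Distances alone leave open how much bonding remains at the top. For that, the bond orders are of Wiberg's kind, in the IAO basis and the charges are IAO charges, at B3LYP-D3(BJ)/def2-SVP. Among the two bonds on their way out, the bond order of C7-C8 at the transition state, 0.21, and that of C1-O2, 0.20, are about the same. Among the two on their way in, the bond order of C7-O2 at the transition state, 0.08, is smaller than that of C1-C8, 0.32.

The charges tell a chemist where the electrons have gone. O2 is the atom that changes carbons. It starts with a charge of -0.41 e on O2 at the reactant end of the path, and the saddle point gives it a charge of -0.70 e on O2 at the transition state. Its new partner C7 starts with a charge of 0.18 e on C7 at the reactant end of the path and then shows a charge of 0.36 e on C7 at the transition state. Its old partner C1 starts with a charge of 0.19 e on C1 at the reactant end of the path and then shows a charge of 0.07 e on C1 at the transition state. The migrating carbon C8 starts with a charge of 0.41 e on C8 at the reactant end of the path and then shows a charge of 0.33 e on C8 at the transition state.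

That leaves the question of how far each bond has come by the top of the barrier. C1-O2 has made 81% of its change in bond order, and C7-C8 has made 77% of its change in bond order. C1-C8 has made 34% of its change in bond order, and C7-O2 has made 6% of its change in bond order. Along the path the bonds change in one stage. Following the oxygen, along the path C1-O2 changes before C7-O2. The saddle point has a synchronicity of 0.60 at the transition state. The four forming and breaking bonds have made 49% of their change in bond order on average at the transition state. The blind forecast that the transition state would be central holds: this is a central transition state.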